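`CC[N:2]=[N+:1]=[N-:8].COC(=O)CC[C:3]#[CH:7]>>CC[n:2]1[n:1][n:8][c:3](CCC(=O)OC)[cH:7]1`

`CC[N:2]=[N+:1]=[N-:8].COC(=O)OC[C:3]#[CH:7]>>CC[n:2]1[n:1][n:8][c:3](COC(=O)OC)[cH:7]1`

As drawn, from left to right, either reaction is a 1,3-dipolar cycloaddition of an azide to an alkyne.

Ethyl azide is the partner in both reactions, its three nitrogens lying in a row: N2 carries the ethyl group, N1 is the middle atom with the formal positive charge, and N8 is the terminal atom with the formal negative charge. The other partner in each case is a terminal alkyne, with C7 as the end carbon bearing hydrogen and C3 as the inner carbon bearing the side chain. The same two bonds form in the (methoxycarbonyl)methyl member and the methoxycarbonyloxy member: N2-C7 and N8-C3. No bond is lost outright, as the C7-C3 link and the chain of nitrogens remain in the new ring. The side chain starts from C3 with a methylene carbon in both reactions, and the one group that is changed hangs on that methylene. In the (methoxycarbonyl)methyl member it is a second methylene bearing a methyl ester; in the methoxycarbonyloxy member it is an oxygen bearing the carbonyl of a methyl carbonate. This group stands on no reacting atom and next to none: one methylene carbon separates it from C3. Each product is a five-membered triazole ring of N2, N1, N8, C3 and C7, with the ethyl group on N2, hydrogen on C7 and the side chain on C3.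

The zero of both barriers is the separated molecules; at 1.0 kcal/mol or less a gap counts as too close to call; the level and the medium stay the same throughout: B3LYP-D3(BJ)/def2-SVP, in the gas phase; one set of geometries, from B3LYP-D3(BJ)/def2-SVP, serves both kinds of energy, and the harmonic frequencies come from there too; a zero-point-corrected energy holds the electronic energy and the zero-point energy of the harmonic vibrations.

In electronic energy the calculation gives 12.8 kcal/mol for the (methoxycarbonyl)methyl member and 11.6 kcal/mol for the methoxycarbonyloxy member; between the two lies a gap of 1.2 kcal/mol, the methoxycarbonyloxy member being the lower.

The barriers in the zero-point-corrected energy are 14.1 kcal/mol for the (methoxycarbonyl)methyl member and 12.3 kcal/mol for the methoxycarbonyloxy member, a gap of 1.8 kcal/mol with the methoxycarbonyloxy member as the lower.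

Going from electronic energy to the zero-point-corrected energy, the barrier of the (methoxycarbonyl)methyl member moves by +1.3 kcal/mol, that of the methoxycarbonyloxy member by +0.7 kcal/mol; the methoxycarbonyloxy member's barrier less the (methoxycarbonyl)methyl member's makes a gap of -1.2 kcal/mol before the change and of -1.8 kcal/mol after, a move of 0.6 kcal/mol.

For the 420 pairs counted in this class, which 327 reactions make up, a single barrier moves by a median of 0.7 kcal/mol, the gap of a pair by a median of 0.1 kcal/mol, signs left aside; eight of ten gaps stay within 0.2 kcal/mol; the order that is called in electronic energy, in 226 pairs, stands in the zero-point-corrected energy in 208, is turned round in none and is too close to call in 18; the count takes in this pair too.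

Where a further pair of the class comes in, what the gap is in electronic energy serves as the estimate in the zero-point-corrected energy, and eight of ten stay within 0.2 kcal/mol of that; against a gap's 0.1 kcal/mol, a barrier's own median move is 0.7 kcal/mol: twice as much or more; what is counted is what the change of the kind of energy does to a pair's gap, not the error of the harmonic treatment.

The gap of this pair moves by 0.6 kcal/mol, which lies beyond the 0.2 kcal/mol that covers eight cases of ten; the methoxycarbonyloxy member has the lower barrier in electronic energy and in the zero-point-corrected energy alike: the order holds.

How often such an estimate holds was counted on some computed cases of the class; for further cases it may hold less often.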